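Bonds to make in `O=S(=O)(c1ccccc1)[N:7]=[N+:3]=[N-:9].C/[CH:2]=[CH:5]/C=O>>C[C@@H:2]1[N:9]=[N:3][N:7](S(=O)(=O)c2ccccc2)[C@H:5]1C=O`: N7-C5 and N9-C2. C5-C2 drops to a single bond, and N7-N3 drops to a single bond too. Now who sits where, read straight off the drawing. In the azide `[N-:9]=[N+:3]=[N:7]S(=O)(=O)c1ccccc1`, N7 carries the benzenesulfonyl group, N3 stands in the middle with the formal plus charge, and N9 stands at the open end with the formal minus charge. In the alkene `C/[CH:2]=[CH:5]/C=O`, C2 carries the methyl group and C5 carries the aldehyde group. So the nitrogen with the sulfonyl group goes onto the aldehyde-bearing carbon, and the open-end nitrogen goes onto the methyl-bearing carbon. N3 gets no bond to carbon; it stays between N7 and N9. Walking round the drawn product `C[C@@H:2]1[N:9]=[N:3][N:7](S(=O)(=O)c2ccccc2)[C@H:5]1C=O`: C2, N9, N3, N7, C5 and back to C2, a ring of five atoms. N9 and N3 are joined by a double bond there, and the formal charges of the azide are gone. The methyl group stays on C2, the aldehyde group stays on C5, and the benzenesulfonyl group stays on N7. Both C2 and C5 are stereocentres in the drawing.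

The step drawn here, read from left to right, is a 1,3-dipolar cycloaddition of an azide to an alkene.

The path has a single stage.

Two conventions for these notes before any numbers. Energies are given in electronic energy at B3LYP-D3(BJ)/def2-SVP in the gas phase, unless something else is named, and a barrier is counted from the complex of the two partners. Second, the bond orders are of Wiberg's kind, in the IAO basis.

Look at N7-C5 and N9-C2 in the calculation: at 4% of the stretch of the path in which the bonds change the electronic energy at B3LYP-D3(BJ)/def2-SVP in the gas phase is 10.8 kcal/mol above the complex of the two partners, with N7-C5 at 2.50 Å (bond order 0.05), N9-C2 at 2.51 Å (0.07).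

Where does the transition state lie? The transition state comes at 45% of the stretch of the path in which the bonds change. How high does the path stand there? The calculation gives a 20.5 kcal/mol barrier in electronic energy above the complex of the two partners at B3LYP-D3(BJ)/def2-SVP in the gas phase. Beside it stands a 24.6 kcal/mol barrier in electronic energy above the complex of the two partners at ωB97M-V/def2-TZVP//B3LYP-D3(BJ)/def2-SVP in the gas phase. How far have the two forming bonds come at that point? The two forming bonds have made 38% of their change in bond order at the transition state, on average: by that measure (under 40% early, over 60% late) it is early; where it lies on the way, in per cent of the stretch, is another measure.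

Now N7-C5 and N9-C2 once more, on the computed path: at 76% of the stretch of the path in which the bonds change the electronic energy at B3LYP-D3(BJ)/def2-SVP in the gas phase is 9.2 kcal/mol above the complex of the two partners, with N7-C5 at 1.88 Å (bond order 0.65), N9-C2 at 1.61 Å (0.85). At 76% of that stretch the path is not yet at its end: the energy there lies 24.1 kcal/mol above the minimum at the product end of the path. The calculation finds a reaction energy in electronic energy between the minima at the two ends of the path at B3LYP-D3(BJ)/def2-SVP in the gas phase that comes to -14.9 kcal/mol.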